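The forecaster saw the two drawn molecules, the product, and the list of bonds that change; it saw no energy, no length and no charge from the calculation. The reaction is `O[CH:7]=[O:3].C/[N:2]=[N:6]/C>>C[N:2]1[N:6](C)[O:3][CH:7]1O`. To fix the names, partner A is `[O:3]=[CH:7]O`, which bears O3 and C7, and partner B is `C/[N:2]=[N:6]/C`, which bears N2 and N6. Anyone can read the rest off the drawings. N2-C7 forms and N6-O3 forms, and the product `C[N:6]1[O:3][CH:7](O)[N:2]1C` is a ring of four atoms that carries a hydroxyl group on C7 and a methyl group on each nitrogen.

The forecaster reasoned that two double bonds meeting face to face are forbidden by orbital symmetry from joining in one motion, so the barrier should be high. It reasoned that a carbonyl double bond and an azo double bond would be given up for two single bonds that should repay the cost only in part. The forecaster concluded that the step would be endothermic, so the transition state should be late. On the two new bonds, the forecaster argued that the lone pair on N2 should attack the carbonyl carbon C7 readily. The forecaster thought that joining N6 and O3 would be the harder task, since both atoms are electronegative and their lone pairs should repel. It therefore expected the bond to carbon to be the shorter of the two at the transition state, and the bond to oxygen would still be long. The forecaster also thought that the twisting of the trans methyl groups toward the ring would raise the barrier further.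

Now to the geometry of the saddle point, where the reacting atoms form a ring of four atoms. The optimised structure has N2-C7 measuring 1.53 Å at the transition state. The forecast of 1.80 Å for N2-C7 came out 0.27 Å too long. For reference, the finished ring has N2-C7 measuring 1.47 Å at the product end of the path. The other closing contact appears as N6-O3 measuring 2.04 Å at the transition state. On that distance, the forecast of 2.05 Å for N6-O3 came out 0.01 Å too long, which counts as a hit.

How far have the bonds come? A word on definitions is needed here: bond orders are Wiberg bond orders in the IAO basis and charges are IAO charges, at B3LYP-D3(BJ)/def2-SVP. By that count, N2-C7 has covered 87% of the way to its product bond order at the transition state, while N6-O3 has covered 43% of the way to its product bond order. The calculation also finds that on average the two forming bonds stand at 65% of their change in bond order. As for the look of the saddle point, the blind forecast that the transition state would be late holds: this is a late transition state.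

What does it cost to get there? The convention for the energies: unless something else is named, an energy here is an electronic energy at ωB97M-V/def2-TZVP on geometries from B3LYP-D3(BJ)/def2-SVP in the gas phase, and a barrier is counted from the separated molecules. Bending the two molecules into shape takes its toll, and the electronic distortion energy of partner A at B3LYP-D3(BJ)/def2-SVP in the gas phase, 41.1 kcal/mol, is larger than that of partner B, 10.9 kcal/mol. Between the bent fragments the calculation reports an electronic interaction energy of 11.6 kcal/mol between the two distorted partners at the transition state at B3LYP-D3(BJ)/def2-SVP in the gas phase. Two other methods can be set beside the main one. One of them gives a barrier in electronic energy above the separated molecules at B3LYP-D3(BJ)/def2-SVP in the gas phase that comes to 63.7 kcal/mol. The second gives a barrier in electronic energy above the separated molecules at M06-2X/def2-TZVP//B3LYP-D3(BJ)/def2-SVP in the gas phase that comes to 70.7 kcal/mol. The reference value for this text is a barrier in electronic energy above the separated molecules at ωB97M-V/def2-TZVP//B3LYP-D3(BJ)/def2-SVP in the gas phase that comes to 68.5 kcal/mol. The blind forecast of 44.0 kcal/mol for the barrier in electronic energy above the separated molecules at ωB97M-V/def2-TZVP//B3LYP-D3(BJ)/def2-SVP in the gas phase came out 24.5 kcal/mol too low.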